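The question is how high the barrier of the step `C/[CH:2]=[N:7]\[C@H:5](O)[N:1](C)O>>C[C@@H:2](/[N:7]=[CH:5]/O)[N:1](C)O` stands, where N1-C2 has to be made and C5-N1 has to be broken. What changes in this step is this: a carbon-nitrogen bond forms, a carbon-nitrogen bond breaks, a carbon-nitrogen single bond becomes a double bond and a carbon-nitrogen double bond becomes a single bond; the class of this step holds steps that start from one molecule, taken from a public data set and computed anew, that share one pattern of such changes with it. In the steps of one class the same bonds change and the same ones share an atom; the members have at most 10 non-hydrogen atoms.

The reactant is an open-chain imine. C2 bears a methyl group and one hydrogen, and a double bond joins it to N7. N7 has a single bond to C5, a stereocentre that bears one hydrogen, a hydroxyl group and N1. N1 is an amine nitrogen with three single bonds: to C5, to a methyl group and to the oxygen of a hydroxyl group. The drawing holds no ring and no formal charge. At the saddle point N1, C2, N7 and C5 form a ring of four atoms. C2-N7 drops to a single bond, and C5-N7 rises to a double bond. In the product C2 is a stereocentre that bears the methyl group, one hydrogen, N1 and N7. C5 now bears one hydrogen and the hydroxyl group and has its double bond to N7.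

In this class one molecule passes through the saddle point; its barriers here are measured from the minimum at the reactant end of the path, at B3LYP-D3(BJ)/def2-SVP, gas phase, on that level's own geometries and harmonic frequencies. To the electronic barrier is added the change in zero-point energy, the energy that a molecule's vibrations keep even at absolute zero. -1.5 kcal/mol: that is the correction of this step, whose barrier is 48.9 kcal/mol in electronic energy and 47.4 kcal/mol with zero-point energy. 99 of this class's steps give a median correction of -1.6 kcal/mol; their middle four fifths span -2.5 kcal/mol to -0.8 kcal/mol; the step told here lies inside that range. With 1.6 kcal/mol taken off, the electronic barrier met the barrier with zero-point energy within 0.9 kcal/mol in at least four of five counted steps; the same serves for a further step of the class. Tried on this step: 48.9 kcal/mol with 1.6 kcal/mol taken off comes to 47.3 kcal/mol; the calculation gives 47.4 kcal/mol: 0.1 kcal/mol off, inside the margin.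

How often such an estimate holds was counted on some computed cases of the class; for further cases it may hold less often.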